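`C[C:9](=[O:1])[C:6](c1ccccn1)=[C:2]=[O:4].C[C:8]#[CH:7]>>C[c:9]1[o:1][c:8](C)[cH:7][c:2](=[O:4])[c:6]1-c1ccccn1`

`C[C:9](=[O:1])[C:6](c1ccccn1)=[C:2]=[O:4].CO[C:8]#[CH:7]>>CO[c:8]1[o:1][c:9](C)[c:6](-c2ccccn2)[c:2](=[O:4])[cH:7]1`

One class holds both reactions shown: taken from left to right as drawn, either one is a [4+2] cycloaddition of an alpha-oxoketene with an alkyne to a 4H-pyran-4-one.

One thing separates the two drawings: the group on C8 of the alkyne, a methyl group in the methyl member and a methoxy group in the methoxy member. The left-hand side of each reaction has two separate molecules, and the ketene partner is the same in both. In it, C9 carries a methyl group and the carbonyl oxygen O1 and is joined to C6. C6 carries a pyridine ring and is double-bonded to the ketene carbon C2, which has O4 as its oxygen. The alkyne partner has a hydrogen on C7 and the changed group on C8. The right-hand side of each reaction has one molecule, a six-membered ring made up of O1, C9, C6, C2, C7 and C8. For both members the account of bonds is the same. Two new bonds form, O1-C8 and C2-C7, and these close the ring. None of the bonds on the left-hand side is gone outright. O1-C9 drops to a single bond, and so does C6-C2. C9-C6 rises to a double bond, and the triple bond C8-C7 becomes a double bond. The changed group sits directly on an atom whose bonds change, on each side: on the left-hand side on the alkyne carbon C8, and on the right-hand side on the ring carbon C8, now bonded to O1 and C7.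

Reactants and products keep the structures optimised at B3LYP-D3(BJ)/def2-SVP, at whichever level their energy is computed; what is compared throughout is the electronic reaction energy in the gas phase; a difference of 1.0 kcal/mol or less is too close to call; above that, the lower reaction energy is the more negative or less positive one; a reaction energy is, for both members, the difference between the separate, relaxed molecules of the two sides, left-hand side subtracted from right-hand side.

For the reaction energy at M06-2X/def2-TZVP the calculation returns -56.2 kcal/mol for the methyl member and -69.0 kcal/mol for the methoxy member; the two differ by 12.8 kcal/mol, with the methoxy member the lower.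

The methyl member has a reaction energy of -56.5 kcal/mol at ωB97M-V/def2-TZVP, the methoxy member one of -69.7 kcal/mol; the difference comes to 13.2 kcal/mol, and the lower value belongs to the methoxy member.

The difference, the methoxy member's reaction energy less the methyl member's, is what a formal exchange would cost or give: the methoxy member's reaction forwards together with the methyl member's backwards.

Between M06-2X/def2-TZVP and ωB97M-V/def2-TZVP the shifts in reaction energy are -0.3 kcal/mol for the methyl member, -0.7 kcal/mol for the methoxy member; the difference reads -12.8 kcal/mol at M06-2X/def2-TZVP and -13.2 kcal/mol at ωB97M-V/def2-TZVP and so changes by 0.4 kcal/mol.

Within the class (335 counted pairs from 231 reactions), the median sizes are 0.5 kcal/mol for the shift of a reaction energy and 0.3 kcal/mol for the change of a difference; in eight pairs out of ten the change stays at 0.6 kcal/mol or less; a lower member can be named at M06-2X/def2-TZVP in 215 pairs: at ωB97M-V/def2-TZVP the same member is lower in 203, the other in none, and the call is too close in 12; this pair is one of the pairs counted for the class.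

In the case of one more pair from this class, the difference at ωB97M-V/def2-TZVP can be put equal to the one at M06-2X/def2-TZVP, a rule that is off by 0.6 kcal/mol or less eight times out of ten; the lower member stays the lower in 203 of 215 pairs that can be ranked; single reaction energies are shifted more, but less than twice as much: 0.5 kcal/mol against 0.3 kcal/mol in the median; whether either level is right in itself, these counts do not say.

Carried over unchanged, this pair's difference would be off by 0.4 kcal/mol, within the 0.6 kcal/mol allowed; the ranking is the same both times: the methoxy member lies lower at M06-2X/def2-TZVP and at ωB97M-V/def2-TZVP.

How often such an estimate holds was counted on some computed cases of the class; for further cases it may hold less often.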